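What does replacing the dimethylcarbamoyl group of the aldehyde by a 4-chlorophenyl group do to its ring-forming addition to the diene `C=C/C=C/C`? The first member, as drawn, is `C/[CH:9]=[CH:2]/[CH:3]=[CH2:6].CN(C)C(=O)C[CH:4]=[O:8]>>CN(C)C(=O)C[C@@H:4]1[CH2:6][CH:3]=[CH:2][C@H:9](C)[O:8]1`. C4 is the aldehyde carbon and O8 its oxygen, while C6 and C9 are the two ends of the diene, and C9 bears the methyl group. C6-C4 and C9-O8 form and close a ring of six atoms. C4-O8, C2-C9 and C6-C3 drop to single bonds, and C3-C2 gains double-bond character. The second member carries the aldehyde `[O:8]=[CH:4]Cc1ccc(Cl)cc1`. The change sits on neither C4 nor O8: in both aldehydes a methylene stands on C4, and the varied group stands on that methylene.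

From these structures the forecaster reasoned that the amide carbonyl would pull on C4 through the methylene. It reasoned that this pull would make C4 a better acceptor for C6. The forecaster thought the chlorine's pull would be diluted by the ring and the spacer. The forecaster expected the lower barrier for the dimethylcarbamoyl member and guessed a size for the gap.

Unless something else is named, barriers are counted from the separated molecules and given in electronic energy, in the gas phase, at ωB97M-V/def2-TZVP//B3LYP-D3(BJ)/def2-SVP. The members are compared by their endo transition states, and the exo ones are left out. As to the order of the two members, the blind forecast that the dimethylcarbamoyl member would have the lower barrier does not hold: the barrier in electronic energy above the separated molecules at ωB97M-V/def2-TZVP//B3LYP-D3(BJ)/def2-SVP in the gas phase for the 4-chlorophenyl member, 20.0 kcal/mol, is lower than that for the dimethylcarbamoyl member, 21.5 kcal/mol. The blind forecast of 1.5 kcal/mol for the gap by which the dimethylcarbamoyl member would lie below the other, both barriers taken in electronic energy above the separated molecules at ωB97M-V/def2-TZVP//B3LYP-D3(BJ)/def2-SVP in the gas phase, came out 3.0 kcal/mol too large. The barrier in electronic energy above the separated molecules at ωB97M-V/def2-TZVP//B3LYP-D3(BJ)/def2-SVP in the gas phase of the 4-chlorophenyl member lies 1.5 kcal/mol below that of the dimethylcarbamoyl member.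

The two transition states come next. Bond orders are Wiberg bond orders in the IAO basis, at B3LYP-D3(BJ)/def2-SVP. The question goes to C6-C4, the new bond at the carbon that carries the methylene, and to C9-O8, the new bond at the oxygen. Taking the amide member on its own, at the transition state of the dimethylcarbamoyl member, C6-C4 is further along than C9-O8. Turning to the other aldehyde, at the transition state of the 4-chlorophenyl member, C9-O8 is less advanced than C6-C4. Side by side, the two members are about the same in the mean share of their change in bond order that the two forming bonds have made, the share of its change in bond order that C6-C4 has made, the share of its change in bond order that C9-O8 has made and the synchronicity, all at the transition state. Along the path, the transition state is central in both members.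

The step ends in `C[C@H]1C=CC[C@@H](CC(=O)N(C)C)O1` and in `C[C@H]1C=CC[C@@H](Cc2ccc(Cl)cc2)O1`, and the reaction energy in electronic energy between the separate, relaxed molecules of the two sides at ωB97M-V/def2-TZVP//B3LYP-D3(BJ)/def2-SVP in the gas phase for the dimethylcarbamoyl member, -29.8 kcal/mol, and that for the 4-chlorophenyl member, -30.1 kcal/mol, are about the same. Finally, for these two transition states, the barrier in electronic energy above the separated molecules at B3LYP-D3(BJ)/def2-SVP in the gas phase for the dimethylcarbamoyl member, 16.4 kcal/mol, is higher than that for the 4-chlorophenyl member, 13.9 kcal/mol.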